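`CC(C)(C)[N+:9](=[CH2:8])[O-:3].C[C:2]#[C:5]CO`

Start with the ring of five reacting atoms: C8, N9, O3, C5 and C2. Three of them come from one molecule and two from the other. Trace that ring with your finger as you read the step as drawn: `CC(C)(C)[N+:9](=[CH2:8])[O-:3].C[C:2]#[C:5]CO>>CC(C)(C)[N:9]1[CH2:8][C:2](C)=[C:5](CO)[O:3]1`.

The step drawn here, read from left to right, is a 1,3-dipolar cycloaddition of a nitrone to an alkyne.

Take the left side. The nitrone `[CH2:8]=[N+:9]([O-:3])C(C)(C)C` gives you the chain C8, N9, O3. C8 is a methylene end, joined by a double bond to N9. N9 carries the tert-butyl group and a positive formal charge, and O3, bonded to N9, carries a negative formal charge. The alkyne `C[C:2]#[C:5]CO` gives you C2 and C5, joined by a triple bond. C2 bears a methyl group, and C5 bears a hydroxymethyl group, whose oxygen stands outside the ring.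

Now go to the right side, `C[C:2]1=[C:5](CO)[O:3][N:9](C(C)(C)C)[CH2:8]1`, and read it round the ring: N9 is bonded to C8, C8 to C2, C2 to C5, C5 to O3, and O3 back to N9. Compare that with the left side and you can list what the drawing demands. Two new bonds form, C8-C2 and O3-C5. C8-N9 drops to a single bond. C2-C5 drops to a double bond, with the methyl group still on C2 and the hydroxymethyl group still on C5. The formal charges on N9 and O3 are gone.

That is the drawing. From here on you need two conventions. What follows is electronic energy at B3LYP-D3(BJ)/def2-SVP in the gas phase, with each barrier counted from the complex of the two partners, wherever nothing else is named. By bond order is meant the Wiberg bond order in the IAO basis.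

Now follow the path from the reactant end. Keep your eye on the pair C8 and C2 and on the pair O3 and C5: once 27% of the stretch of the path in which the bonds change lies behind, the electronic energy at B3LYP-D3(BJ)/def2-SVP in the gas phase has come to 16.2 kcal/mol above the complex of the two partners; C8-C2 measures 2.25 Å (bond order 0.23), O3-C5 measures 2.33 Å (0.17).

Where does the transition state lie? 39% of the stretch of the path in which the bonds change lies before the transition state. How far have the two new bonds come there? At the transition state the two forming bonds stand, on average, at 34% of their change in bond order; under 40% counts as early and over 60% as late, so it is early; the per cent of the stretch measures something else, the place on the way. And how high is that pass? The calculation gives a barrier of 18.1 kcal/mol in electronic energy above the complex of the two partners at B3LYP-D3(BJ)/def2-SVP in the gas phase. Beside it stands a barrier of 21.2 kcal/mol in electronic energy above the complex of the two partners at ωB97M-V/def2-TZVP//B3LYP-D3(BJ)/def2-SVP in the gas phase.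

Past the top, look once more at C8-C2 and O3-C5: once 75% of the stretch of the path in which the bonds change lies behind, the electronic energy at B3LYP-D3(BJ)/def2-SVP in the gas phase has come to 2.2 kcal/mol below the complex of the two partners; C8-C2 measures 1.60 Å (bond order 0.89), O3-C5 measures 1.83 Å (0.69).

At 75% of that stretch the path is not yet at its end: the energy there lies 32.4 kcal/mol above the minimum at the product end of the path. Across the step as a whole you have a reaction energy that comes to -34.6 kcal/mol in electronic energy between the minima at the two ends of the path at B3LYP-D3(BJ)/def2-SVP in the gas phase.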